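Let us start with what is drawn on the board. One partner is the thiolate `CC(C)(C)[S-:8]`: the sulfur S8 carries the formal negative charge, and its only neighbour is a quaternary carbon bearing three methyl groups. The other partner is `CC(=O)[CH2:6][Br:3]`: the methylene carbon C6 holds the bromine Br3 on one side and a carbonyl carbon on the other, and that carbonyl carries a methyl group. With the labels in place the whole change is `CC(C)(C)[S-:8].CC(=O)[CH2:6][Br:3]>>CC(=O)[CH2:6][S:8]C(C)(C)C.[Br-:3]`.

Reading left to right, we see that S8-C6 forms and C6-Br3 breaks. The products are the thioether `CC(=O)[CH2:6][S:8]C(C)(C)C`, in which C6 now stands between sulfur and the carbonyl carbon, and `[Br-]`, which takes the negative charge away with it. All of it happens at a single carbon, C6.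

What do we want to know? Where on the way from one side to the other does the transition state lie? How high is the barrier? Where does each of the two bonds stand at the top, and where near the product end? Does the path have one stage or several?

We need two conventions for this. For the bonds, by bond order is meant the Wiberg bond order in the IAO basis. For the energies, the level is B3LYP-D3(BJ)/ma-def2-SVP (with p functions on hydrogen) in a conductor-like polarizable continuum model of acetonitrile and the energies are given in electronic energy, unless something else is named; a barrier is counted from the complex of the two partners; the geometries were optimised in that medium too.

Now we walk along the path from the reactant end. On its shape, the path has a single stage. For the place of the top, the transition state lies at 11% of the stretch of the path in which the bonds change. Let us look at C6 right there, with sulfur on one side and bromine on the other, and ask what each contact amounts to: 11% into the stretch of the path in which the bonds change, the electronic energy at B3LYP-D3(BJ)/ma-def2-SVP (with p functions on hydrogen) in a conductor-like polarizable continuum model of acetonitrile stands at 0.2 kcal/mol above the complex of the two partners; S8-C6 is 2.76 Å long (bond order 0.20), C6-Br3 is 2.21 Å long (0.67). As a verdict on that place, judged by how far the bond changes have come, the transition state is early.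

The height of the top is the next question. The path's own level yields a barrier of 0.2 kcal/mol in electronic energy above the complex of the two partners at B3LYP-D3(BJ)/ma-def2-SVP (with p functions on hydrogen) in a conductor-like polarizable continuum model of acetonitrile. On the same geometries, the second level comes out with a barrier of 2.5 kcal/mol in electronic energy above the complex of the two partners at ωB97M-V/def2-TZVP//B3LYP-D3(BJ)/ma-def2-SVP (with p functions on hydrogen) in a conductor-like polarizable continuum model of acetonitrile.

Beyond the top we ask where each bond passes its midpoint. For the sulfur side, S8-C6 is half changed at 47% of the stretch of the path in which the bonds change. For the bromine side, C6-Br3 is half changed at 35% of that stretch.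

What remains is the product end. There we look once again at the same three atoms: how close has S8 come to C6, what is still left between C6 and Br3, and where does the energy stand relative to the complex we started from? In the calculation, 94% into the stretch of the path in which the bonds change, the electronic energy at B3LYP-D3(BJ)/ma-def2-SVP (with p functions on hydrogen) in a conductor-like polarizable continuum model of acetonitrile stands at 27.7 kcal/mol below the complex of the two partners; S8-C6 is 1.99 Å long (bond order 0.89), C6-Br3 is 2.94 Å long (0.04).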